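You ask: for `C[c:11]1[n:2][n:4][cH:5][n:9][n:10]1.c1ccc([C:3]#[CH:6])nc1>>C[C@:11]12[N:2]=[N:4][C@H:5]([N:9]=[N:10]1)[CH:6]=[C:3]2c1ccccn1`, how high is the barrier and what does the transition state look like?

On seeing the structures, the forecaster thought that the ring with four nitrogens would be the acceptor and the alkyne the donor. As drawn, from left to right, this step is a Diels-Alder reaction of an azine with an alkyne. Partner A is `C[c:11]1[n:2][n:4][cH:5][n:9][n:10]1`, which bears N2, N4, C5, N9, N10 and C11, and partner B is `[CH:6]#[C:3]c1ccccn1`, which bears C3 and C6.

Let us read the drawing together before anything else. The ring of partner A is six-membered. It has a methyl group on C11 and a hydrogen on C5. In partner B, C3 carries the pyridyl ring and C6 carries a hydrogen. Two new bonds form, C11-C3 and C5-C6. The product is drawn with double bonds at N2-N4, N10-N9 and C3-C6. Keep your eye on the two new bonds, and follow the reasoning from the drawing alone.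

The forecaster reasoned that the alkyne would be a weak donor, with only a hydrogen on C6 and a pyridyl ring on C3 that should withdraw electrons a little. It judged that the electronic match would be modest. It thought that the methyl group on C11 would raise the acceptor orbital of the ring slightly, which should work against the reaction. The forecaster concluded that the barrier would sit mid-range.

The forecaster expected C5-C6 to be the shorter forming bond, as it would join the two carbons that bear hydrogen. It expected C11-C3 to be the longer one, as that bond would join the carbon with the methyl group to the carbon with the pyridyl ring. The forecaster expected both distances to stay long at the transition state, and it judged the saddle point to be early.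

Now we open the calculation, beginning with the saddle point itself. The structure carries a single imaginary frequency of 489i cm-1. Before any energy, we need to agree on what is being counted. Unless something else is named, an energy here is an electronic energy at ωB97M-V/def2-TZVP on geometries from B3LYP-D3(BJ)/def2-SVP in the gas phase and a barrier is counted from the complex of the two partners.

Turn next to the frontier orbitals. The gap from the HOMO of partner A to the LUMO of partner B at B3LYP-D3(BJ)/def2-SVP, 5.1 eV, is larger than the gap from the HOMO of partner B to the LUMO of partner A at B3LYP-D3(BJ)/def2-SVP, 3.9 eV.

What does it cost to bend both molecules into the shape of the saddle point, and what comes back from their contact? The 18.1 kcal/mol of electronic energy to distort partner A, the 11.0 kcal/mol of electronic energy to distort partner B and the electronic interaction energy of -16.6 kcal/mol between them add up to the barrier of 12.5 kcal/mol in electronic energy above the separated molecules at B3LYP-D3(BJ)/def2-SVP in the gas phase. To see how the cost divides, compare the two partners: the electronic distortion energy of partner A at B3LYP-D3(BJ)/def2-SVP in the gas phase, 18.1 kcal/mol, is larger than that of partner B, 11.0 kcal/mol.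

The height you asked about comes out in the calculation as a barrier of 24.3 kcal/mol in electronic energy above the complex of the two partners at ωB97M-V/def2-TZVP//B3LYP-D3(BJ)/def2-SVP in the gas phase. The blind forecast of 22.5 kcal/mol for the barrier in electronic energy above the complex of the two partners at ωB97M-V/def2-TZVP//B3LYP-D3(BJ)/def2-SVP in the gas phase turned out 1.8 kcal/mol too low, which counts as a hit. Past the saddle point lies the product, with a reaction energy that comes to -34.0 kcal/mol in electronic energy between the minima at the two ends of the path at ωB97M-V/def2-TZVP//B3LYP-D3(BJ)/def2-SVP in the gas phase.

Back to the geometry, one forming bond at a time. The saddle point has C11-C3 measuring 2.43 Å at the transition state. The forecast of 2.42 Å for C11-C3 turned out 0.01 Å too short, which counts as a hit. Turning to the other forming bond, the structure has C5-C6 measuring 2.01 Å. The forecast of 2.20 Å for C5-C6 turned out 0.19 Å too long. For scale, the path ends with C11-C3 measuring 1.50 Å at the product end of the path and C5-C6 measuring 1.48 Å.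

A word on the next quantities: charges are IAO charges and bond orders are Wiberg bond orders in the IAO basis, at B3LYP-D3(BJ)/def2-SVP. Here the structure shows C11-C3 with a bond order of 0.21 at the transition state and C5-C6 with a bond order of 0.41. Inside the ring of partner A it shows N10-N9 with a bond order of 1.59 and N2-N4 with a bond order of 1.58. C5-C6 is further along than C11-C3 at the transition state. C11-C3 stands at 21% of its change in bond order at the transition state, and C5-C6 stands at 39% of its change in bond order. Now look at the motion across the saddle point. Of the stretching of the two forming bonds in the imaginary mode, C5-C6 makes up 75%. Along the path the bonds change in one stage. The structure carries a synchronicity of 0.70 at the transition state.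

How far along the path does that put the saddle point? On average the two forming bonds stand at 30% of their change in bond order at the transition state. The blind forecast that the transition state would be early holds: the saddle point is early.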